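What happens to the silicon in this acylsilane when it moves over to the oxygen, and how high is the climb?

Let's take it slowly, starting from the drawing: `C[SiH2:3][C:7](c1cccc(C(F)(F)F)c1)=[O:4]>>C[SiH2:3][O:4][C:7]c1cccc(C(F)(F)F)c1`. On the left, Si3 carries a methyl group and two hydrogens, and its fourth bond goes to C7. C7 is the carbonyl carbon: it holds O4 by a double bond and also carries a benzene ring, and that ring bears a trifluoromethyl group. On the right, Si3 keeps its methyl group and its two hydrogens but is bonded to O4, and C7 is left with only O4 and the ring. So, reading the two sides against each other, Si3-O4 forms and Si3-C7 breaks, while C7-O4 drops to a single bond. As drawn, from left to right, this step is a 1,2-shift of silicon from carbon to oxygen in an acylsilane.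

Ahead of any number, it helps to see what one might reason from the structures alone. The forecaster reasoned that silicon would gain from its new bond to oxygen. The forecaster judged that a divalent carbon at C7 would be costly. The forecaster inferred a value for the barrier from that balance. The forecaster pictured Si3 bridging C7 and O4 on the way across. It reasoned that the old bond would loosen as the new one tightened in one continuous motion. The two bond changes should then run together. The forecaster argued that a product lying well above the reactant would give a late transition state. It expected no intermediate and a smooth run through one stage.

Now we can turn to the calculation. Here the level is B3LYP-D3(BJ)/def2-SVP in the gas phase, energies are told in electronic energy and a barrier is measured from the minimum at the reactant end of the path, save where something else is named. The charges are IAO charges and the bond orders are of Wiberg's kind, in the IAO basis. Take Si3-O4 and Si3-C7 as the two bonds to watch. 1% into the stretch of the path in which the bonds change, the electronic energy at B3LYP-D3(BJ)/def2-SVP in the gas phase stands at 26.0 kcal/mol above the minimum at the reactant end of the path; Si3-O4 is 2.21 Å long (bond order 0.11), Si3-C7 is 1.93 Å long (0.82).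

Where does the transition state lie? The transition state is reached at 38% of the stretch of the path in which the bonds change.

How high does it stand? The calculation gives a 29.4 kcal/mol barrier above the minimum at the reactant end of the path, in electronic energy at ωB97M-V/def2-TZVP//B3LYP-D3(BJ)/def2-SVP in the gas phase. Beside that figure stands a 36.0 kcal/mol barrier above the minimum at the reactant end of the path, in electronic energy at B3LYP-D3(BJ)/def2-SVP in the gas phase. The blind forecast of 29.0 kcal/mol for the barrier in electronic energy above the minimum at the reactant end of the path at B3LYP-D3(BJ)/def2-SVP in the gas phase turned out 7.0 kcal/mol too low.

On its place along the path, the blind forecast that the transition state would be late does not hold: early or late is judged here by the bond orders: on average the two forming and breaking bonds have come 54% of their way at the transition state (early under 40%, late over 60%), which makes it central; the place on the way, in per cent of the stretch, is a second measure. The blind forecast that the path would run in one stage does not hold: the path runs in two stages through a single transition state, with no minimum between them. Regarding the sequence of the two bonds at Si3, the forecast that the two bonds would change together along the path is left without a verdict here.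

What do Si3-O4 and Si3-C7 look like at the close of the stretch? 100% into the stretch of the path in which the bonds change, the electronic energy at B3LYP-D3(BJ)/def2-SVP in the gas phase stands at 32.5 kcal/mol above the minimum at the reactant end of the path; Si3-O4 is 1.75 Å long (bond order 0.64), Si3-C7 is 2.44 Å long (0.11). The calculation finds a reaction energy of 31.5 kcal/mol between the minima at the two ends of the path, in electronic energy at B3LYP-D3(BJ)/def2-SVP in the gas phase.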